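The frontier orbitals of the two molecules in `[CH:8]#[N+:5][O-:7].C[C:6](C)=[S:1]>>C[C:6]1(C)[O:7][N:5]=[CH:8][S:1]1` are the place to begin. Partner A is `[CH:8]#[N+:5][O-:7]`, which bears N5, O7 and C8, and partner B is `C[C:6](C)=[S:1]`, which bears S1 and C6. Partner A has the HOMO of partner A at -7.5 eV at B3LYP-D3(BJ)/def2-SVP and the LUMO of partner A at 0.3 eV at B3LYP-D3(BJ)/def2-SVP. Partner B has the HOMO of partner B at -5.8 eV at B3LYP-D3(BJ)/def2-SVP and the LUMO of partner B at -1.9 eV at B3LYP-D3(BJ)/def2-SVP. Which pairing of an occupied orbital with an empty one lies closer? The gap from the HOMO of partner B to the LUMO of partner A at B3LYP-D3(BJ)/def2-SVP, 6.2 eV, is larger than the gap from the HOMO of partner A to the LUMO of partner B at B3LYP-D3(BJ)/def2-SVP, 5.6 eV.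

What, then, has to happen to the atoms? As drawn, from left to right, this step is a 1,3-dipolar cycloaddition of a nitrile oxide to a thiocarbonyl group. In the drawing, C8 carries one hydrogen and is triply bonded to N5, which bears the formal positive charge, while O7 bears the formal negative charge. C6 carries two methyl groups and is doubly bonded to S1. Two bonds form: C8-S1 and O7-C6. S1-C6 drops to a single bond, and the drawn product has a double bond between C8 and N5. The product is a five-membered ring of S1, C6, O7, N5 and C8.

How long are the two new bonds at the saddle point, where the reacting atoms form a ring of five atoms? The optimised structure has C8-S1 at 2.45 Å and O7-C6 at 2.37 Å at the transition state. In the product, the ring shows C8-S1 at 1.76 Å at the product end of the path and O7-C6 at 1.44 Å.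

Charges are IAO charges and bond orders are Wiberg bond orders in the IAO basis, at B3LYP-D3(BJ)/def2-SVP. On that footing, how far has each new bond come? C8-S1 stands at 26% of its change in bond order at the transition state, and O7-C6 stands at 21% of its change in bond order. The two forming bonds have made 23% of their change in bond order on average. Among the bonds already present, the saddle point shows C8-N5 with a bond order of 2.20, S1-C6 with a bond order of 1.59 and N5-O7 with a bond order of 1.42.

Where does this point lie on the way from one side to the other? The path runs in one stage, and this is an early transition state.

Does either partner hand electrons to the other by then? The calculation places a net charge of 0.00 e on partner A at the transition state and a net charge of 0.00 e on partner B at the transition state.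

What does it cost to bend each partner into shape? The level is ωB97M-V/def2-TZVP//B3LYP-D3(BJ)/def2-SVP in the gas phase and the energies are given in free energy (harmonic, 1 M), unless something else is named; a barrier is counted from the separated molecules. The electronic distortion energy of partner A at B3LYP-D3(BJ)/def2-SVP in the gas phase, 12.9 kcal/mol, is larger than that of partner B, 2.7 kcal/mol. Against this bending stands an electronic interaction energy of -13.4 kcal/mol between the two distorted partners at the transition state at B3LYP-D3(BJ)/def2-SVP in the gas phase. The 12.9 kcal/mol of electronic energy to distort partner A, the 2.7 kcal/mol of electronic energy to distort partner B and the electronic interaction energy of -13.4 kcal/mol between them add up to the barrier of 2.2 kcal/mol in electronic energy above the separated molecules at B3LYP-D3(BJ)/def2-SVP in the gas phase.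

How high is the barrier the step has to pass? The calculation gives a barrier of 15.8 kcal/mol in free energy (harmonic, 1 M) above the separated molecules at ωB97M-V/def2-TZVP//B3LYP-D3(BJ)/def2-SVP in the gas phase.

And where does the step end? It ends at a reaction energy of -32.8 kcal/mol in free energy (harmonic, 1 M) between the separate, relaxed molecules of the two sides at ωB97M-V/def2-TZVP//B3LYP-D3(BJ)/def2-SVP in the gas phase.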